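`CC[S@:2]([CH2:7][CH3:6])=[N:1]C(=O)C(F)(F)F`

S2 carries two ethyl groups and is drawn with a double bond to N1, and N1 carries a trifluoroacetyl group, its carbonyl carbon bonded directly to the nitrogen and its three fluorines on the neighbouring carbon. One ethyl group is the reacting one: C7 is its methylene carbon, bonded to S2, and C6 is its methyl carbon, which holds H6. The step as drawn is `CC[S@:2]([CH2:7][CH3:6])=[N:1]C(=O)C(F)(F)F>>[CH2:6]=[CH2:7].CC[S:2][NH:1]C(=O)C(F)(F)F`. As drawn, from left to right, this step is a syn elimination of a sulfilimine over five centres, the nitrogen taking the beta hydrogen, giving an alkene and a sulfenamide. No formal charge is drawn on any atom of the reactant or the products. H6 passes from C6 to N1: H6-C6 breaks and H6-N1 forms, giving the N-H bond of the sulfenamide. C7-S2 breaks as well, and C6-C7 rises to a double bond, which makes those two carbons the ethene. The sulfur-nitrogen link is drawn double in the reactant and single in the sulfenamide, where S2 holds one ethyl group and N1 holds the former H6 and the trifluoroacetyl group. The geometries are those optimised in the gas phase, and a solvent model enters by single-point energies on them; as its zero a barrier has the reactant at its lowest located minimum; every barrier here is an electronic energy at B3LYP-D3(BJ)/def2-SVP. From the gas phase to a conductor-like polarizable continuum model of toluene this step's barrier goes from 25.4 kcal/mol to 27.5 kcal/mol: a change of +2.1 kcal/mol. Looking at all 75 counted steps of this class, eight of ten shifts lie from +0.7 kcal/mol to +2.5 kcal/mol, around a median of +1.7 kcal/mol; this step belongs to those counted and lies within that span. With a further step of the class in view, the class's rule gives that step's barrier in the conductor-like model of toluene as the one in the gas phase plus 1.7 kcal/mol, plus or minus 1.0 kcal/mol, the farthest that the span runs from its median; the margin speaks of the shift alone and leaves open whether the continuum model is right; more than half of the median shift is margin here (1.0 kcal/mol of 1.7 kcal/mol): the direction carries to a further step, the size much less so. This step's barrier by the rule is 25.4 kcal/mol plus 1.7 kcal/mol, which is 27.1 kcal/mol, while the conductor-like model of toluene gives 27.5 kcal/mol, a distance of 0.4 kcal/mol, inside the margin; without the 1.7 kcal/mol of the rule the gap is 2.1 kcal/mol. With the geometries unchanged, a better level, ωB97M-V/def2-TZVP, gives this step a gas-phase barrier of 36.8 kcal/mol.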